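The four-membered ring of `O=[C:5]1[CH2:6][CH2:7][C@@H:2]1c1ncco1` holds the carbonyl carbon C5 and, next to it, C2, which bears one hydrogen and the oxazole ring, joined through that ring's carbon between oxygen and nitrogen. C6 and C7 are the two methylene carbons. C2-C7 and C6-C5 break. C2-C5 rises to a double bond, and C7-C6 rises to a double bond. The products are the ketene `O=C=Cc1ncco1` and ethylene `C=C`. As drawn, from left to right, this step is a [2+2] cycloreversion of a cyclobutanone to a ketene and an alkene.

The forecaster pictured a twisted and asynchronous transition state in which the in-plane orbital of the carbonyl carbon would take part. The forecaster reasoned that two carbon-carbon sigma bonds would have to be largely broken before the new pi bonds were complete. The oxazole ring was expected to help by conjugating with the developing C2-C5 double bond. The forecaster thought ketenes high in energy, so it expected the step to be clearly uphill. Conjugation to the oxazole ring should trim that climb somewhat.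

For the numbers that come next, energies are given in electronic energy at ωB97M-V/def2-TZVP//B3LYP-D3(BJ)/def2-SVP in the gas phase, unless something else is named, and a barrier is counted from the reactant at its lowest located minimum. The calculation arrives at a barrier in electronic energy above the reactant at its lowest located minimum at ωB97M-V/def2-TZVP//B3LYP-D3(BJ)/def2-SVP in the gas phase that comes to 53.2 kcal/mol. On the height of the saddle point, the blind forecast of 55.0 kcal/mol for the barrier in electronic energy above the reactant at its lowest located minimum at ωB97M-V/def2-TZVP//B3LYP-D3(BJ)/def2-SVP in the gas phase came out 1.8 kcal/mol too high, which counts as a hit. The step as a whole carries a reaction energy in electronic energy between the separate, relaxed molecules of the two sides at ωB97M-V/def2-TZVP//B3LYP-D3(BJ)/def2-SVP in the gas phase that comes to 27.7 kcal/mol. The blind forecast of 24.0 kcal/mol for the reaction energy in electronic energy between the separate, relaxed molecules of the two sides at ωB97M-V/def2-TZVP//B3LYP-D3(BJ)/def2-SVP in the gas phase came out 3.7 kcal/mol too low.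

The count can also begin elsewhere, at the structure that the path reaches on its reactant side. That choice yields a barrier in electronic energy above the minimum at the reactant end of the path at ωB97M-V/def2-TZVP//B3LYP-D3(BJ)/def2-SVP in the gas phase that comes to 53.2 kcal/mol.

The method is the next thing to vary, on fixed structures. Keeping the structures of the saddle point and of the minima on both sides as B3LYP-D3(BJ)/def2-SVP gave them, the barrier in electronic energy above the reactant at its lowest located minimum in the gas phase is 44.9 kcal/mol at B3LYP-D3(BJ)/def2-SVP, 52.8 kcal/mol at M06-2X/6-31G(d), 52.8 kcal/mol at ωB97X-D/6-311+G(d,p) and 53.2 kcal/mol at ωB97M-V/def2-TZVP. Against the level that supplied the geometries, in electronic energy in the gas phase, the change from B3LYP-D3(BJ)/def2-SVP to M06-2X/6-31G(d)//B3LYP-D3(BJ)/def2-SVP raises the barrier, counted from the reactant at its lowest located minimum, by 7.9 kcal/mol. In the same way, in electronic energy in the gas phase, the change from B3LYP-D3(BJ)/def2-SVP to ωB97X-D/6-311+G(d,p)//B3LYP-D3(BJ)/def2-SVP raises the barrier, counted from the reactant at its lowest located minimum, by 7.8 kcal/mol.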